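The ring in which the bonds change has five atoms at the saddle point of `C[CH:9]=[N+:8]=[N-:1].CC(=O)C1=CC(=O)[CH:2]=[CH:4]C1=O>>CC(=O)C1=CC(=O)[C@H:2]2[C@@H:9](C)[N:8]=[N:1][C@H:4]2C1=O`: C9, N8 and N1 from diazoethane, C4 and C2 from the quinone.

Take the left side from the diazo end. C9 carries a methyl group and one hydrogen and is doubly bonded to N8. N8 bears a formal positive charge and is doubly bonded to the terminal N1, which bears a formal negative charge. The other partner is a six-membered ring with two carbonyl groups opposite each other and two carbon-carbon double bonds. One of these double bonds has the acetyl group on one of its carbons and a hydrogen on the other. The other is C2-C4, with one hydrogen on each carbon. C2 is attached to the ring carbonyl carbon whose other ring neighbour bears a hydrogen; C4 is attached to the ring carbonyl carbon whose other ring neighbour bears the acetyl group.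

Now the right side. C9 is bonded to C2 and N1 to C4, so the two ends of the diazo unit span the two carbons of the former double bond. Two bonds form in this one step, and both nitrogen atoms stay in the product. There N8 and N1 are joined by a double bond, and neither bears a formal charge. The double bond with the acetyl group and all three carbonyl groups stand unchanged. C2, C4 and C9 each hold one hydrogen and are stereocentres as drawn. The product has a further ring, fused to the six-membered one along C2-C4, and it holds C9, N8 and N1.

Energies are electronic, at B3LYP-D3(BJ)/def2-SVP; the barrier is counted from the complex of the two partners; each number in a solvent rests on single points at the gas-phase geometries and is set against the gas phase; 0.5 kcal/mol or less counts as about the same. The calculation finds a barrier of 13.0 kcal/mol in the gas phase for this step. The conductor-like model lowers the barrier by 2.5 kcal/mol in acetonitrile and lowers it by 1.3 kcal/mol in toluene. SMD lowers the barrier by 2.5 kcal/mol in acetonitrile and lowers it by 1.0 kcal/mol in toluene. For each solvent the two continuum models, the conductor-like one and SMD, give barriers within 0.5 kcal/mol of each other. Charges are IAO charges. The labelled atoms are C9, the diazo carbon with its methyl group, N8 and N1, the central and terminal nitrogens of the diazo unit, and C2 and C4, the two ring carbons that each bear a hydrogen in the double bond without the acetyl group: at them C9-C2 and N1-C4 form, while C9-N8 and C2-C4 each drop to a single bond. Signs aside, the labelled atoms bear 0.19 e less charge at the transition state than at the reactant end of the path. Of every 100 steps computed alike whose labelled atoms bear over 0.10 e less charge, signs aside, at the transition state, acetonitrile in the conductor-like model lowers the barrier in 31, leaves it about the same in 36 and raises it in 33: this step is one of the 31 with the lower barrier; in SMD acetonitrile lowers this step's barrier.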